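`CC(C)O[C@H:7]1[CH:8]=[CH:2][O:6]1`

The bonds that have to change are O6-C7, O6-C2, C8-C7 and C2-C8, and the reaction as drawn is `CC(C)O[C@H:7]1[CH:8]=[CH:2][O:6]1>>CC(C)O/[CH:7]=[CH:8]/[CH:2]=[O:6]`. As drawn, from left to right, this step is a four-electron ring opening of a 2H-oxete.

The reactant is a four-membered ring of one oxygen and three carbons. Going round it by label, C7 is bonded to O6 and to C8, C8 is joined to C2 by a double bond, and C2 is bonded back to O6. C7 is the one saturated ring carbon: it bears a hydrogen and an isopropoxy group, and it is drawn as a stereocentre with a defined configuration. C8 and C2 each bear one hydrogen. O6 has no substituent beyond its two ring bonds, and the molecule carries no formal charge.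

O6-C7 is the one bond that breaks, and that cut opens the ring. No pair of atoms becomes bonded that was unbonded in the reactant. The other three bonds change in order: O6-C2 rises to a double bond, C8-C7 rises to a double bond, and C2-C8 drops to a single bond. No hydrogen moves from one atom to another, and the isopropoxy group stays on C7.

The product is an open chain. C2 and O6 now form an aldehyde, and the new C8-C7 double bond, drawn trans, bears the isopropoxy group on C7 and the aldehyde carbon on C8.

Electronic energies in the gas phase, barriers from the reactant at its lowest located minimum; both levels on geometries from B3LYP-D3(BJ)/def2-SVP. The barrier of this step: 9.4 kcal/mol at B3LYP-D3(BJ)/def2-SVP; 7.2 kcal/mol at B3LYP-D3(BJ)/def2-TZVP; the move, -2.2 kcal/mol. The 206 steps of its class computed alike show -1.8 kcal/mol in the median for that change, eight of ten between -2.4 kcal/mol and -1.3 kcal/mol: this step lies inside that span. In eight of ten or more of these steps the class's median, added to the barrier at B3LYP-D3(BJ)/def2-SVP, gave the barrier at B3LYP-D3(BJ)/def2-TZVP to within 0.6 kcal/mol: on a next step of the class computed alike allow for that much. For this step the sum is 7.6 kcal/mol and the barrier at B3LYP-D3(BJ)/def2-TZVP 7.2 kcal/mol: 0.4 kcal/mol apart, within the allowance.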